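Notes to self on the diazo ester plus dicyanoalkyne ring closure, starting from what the drawings show. The first reactant is `COC(=O)[C:3](C)=[N+:8]=[N-:2]`. C3 carries a methyl group and a methyl ester group, and it is double-bonded to N8, which has the formal positive charge. N2 is the terminal nitrogen and has the formal negative charge. The second reactant is `N#C[C:4]#[C:5]C#N`: a triple bond between C4 and C5, with one cyano group on each of these carbons, so the two ends of the alkyne are alike as drawn. The product is `COC(=O)[C@:3]1(C)[N:8]=[N:2][C:5](C#N)=[C:4]1C#N`, a five-membered ring made of three carbons and two nitrogens.

Bookkeeping of bonds. C3-C4 forms and N2-C5 forms; these two new bonds close the ring. C3-N8 drops to a single bond. C4-C5 goes from triple as drawn to double as drawn. In the product C3 is a stereocentre with four different neighbours: methyl, ester, N8 and C4. The formal charges on N8 and N2 are gone in the product. At the saddle point the reacting atoms form a ring of five atoms, and the ester carbonyl group is s-trans to the reacting C3-N8 double bond.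

Questions to carry along the path. How high is the climb? Where on the path does the transition state lie? How far has each new bond come at a point on the way up, and at a point beyond the top? Does the path have any break in it?

Conventions, once: energies are given in electronic energy at B3LYP-D3(BJ)/def2-SVP in the gas phase, unless something else is named, and a barrier is counted from the complex of the two partners. Also, charges are IAO charges and bond orders are Wiberg bond orders in the IAO basis.

On the overall form, the path has a single stage.

Now a point on the reactant side of the top, where the thing to look at is the two gaps, C3 to C4 and N2 to C5, and what bond order each already has. In the calculation, 26% into the stretch of the path in which the bonds change, the electronic energy at B3LYP-D3(BJ)/def2-SVP in the gas phase stands at 13.9 kcal/mol above the complex of the two partners; C3-C4 is 2.35 Å long (bond order 0.18), N2-C5 is 2.43 Å long (0.14).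

Next, the location of the top itself: the transition state comes at 38% of the stretch of the path in which the bonds change. Reading this against the bond changes, judged by how far the bond changes have come, the transition state is early.

Then each new bond's own midpoint. For the carbon-carbon bond, C3-C4 reaches half of its change at 49% of the stretch of the path in which the bonds change. For the nitrogen-carbon bond, N2-C5 reaches half of its change at 62% of that stretch.

Beyond the top, the same two distances and bond orders are the things to check again, along with where the energy stands relative to the complex. The computed path shows that 74% into the stretch of the path in which the bonds change, the electronic energy at B3LYP-D3(BJ)/def2-SVP in the gas phase stands at 5.0 kcal/mol below the complex of the two partners; C3-C4 is 1.70 Å long (bond order 0.83), N2-C5 is 1.89 Å long (0.68).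

Last, the height of the climb. The geometry level yields a barrier of 15.5 kcal/mol in electronic energy above the complex of the two partners at B3LYP-D3(BJ)/def2-SVP in the gas phase. The single-point refinement on the same geometries comes out as a barrier of 15.1 kcal/mol in electronic energy above the complex of the two partners at ωB97M-V/def2-TZVP//B3LYP-D3(BJ)/def2-SVP in the gas phase.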